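`C[C:7]#[N+:6][O-:8].CC(=O)/[CH:4]=[CH:1]/C(F)(F)F`

Student: when somebody quotes "the barrier" of this cycloaddition, which number do they mean?

Tutor: Start with the bonds. Two new bonds are needed, C7-C1 forms and O8-C4 forms, and with them a ring closes. In `C[C:7]#[N+:6][O-:8]` the carbon C7 and the oxygen O8 stand at the two ends of a chain of three atoms with N6 in the middle. In `CC(=O)/[CH:4]=[CH:1]/C(F)(F)F` the alkene carbon C1 carries the trifluoromethyl group and C4 carries the acetyl group. In the drawn structures C7-N6 drops to a double bond and C1-C4 drops to a single bond, which leaves `CC(=O)[C@@H:4]1[O:8][N:6]=[C:7](C)[C@H:1]1C(F)(F)F`. At the saddle point the reacting atoms form a ring of five atoms.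

There is one saddle point, then. How high does it lie, in which kind of energy, and counted from where? A convention is needed for that: what follows is electronic energy at ωB97M-V/def2-TZVP on geometries from B3LYP-D3(BJ)/def2-SVP in the gas phase wherever nothing else is named, with each barrier counted from the separated molecules.

On these terms the saddle point has a barrier in electronic energy above the separated molecules at ωB97M-V/def2-TZVP//B3LYP-D3(BJ)/def2-SVP in the gas phase that comes to 7.3 kcal/mol. What happens when we walk through the kinds of energy? For the vibrational ground level, going from electronic energy to electronic energy with zero-point energy at B3LYP-D3(BJ)/def2-SVP in the gas phase moves the barrier, counted from the separated molecules, by 1.0 kcal/mol, which counts as about the same. Next, going from electronic energy to enthalpy at B3LYP-D3(BJ)/def2-SVP in the gas phase moves the barrier, counted from the separated molecules, by 0.3 kcal/mol, which counts as about the same. Free energy is another matter, and here the computed value is a barrier in free energy (harmonic, 1 atm) above the separated molecules at ωB97M-V/def2-TZVP//B3LYP-D3(BJ)/def2-SVP in the gas phase that comes to 20.4 kcal/mol. With the low modes treated differently, the same saddle point shows a barrier in free energy (low modes after Grimme, 1 atm) above the separated molecules at ωB97M-V/def2-TZVP//B3LYP-D3(BJ)/def2-SVP in the gas phase that comes to 21.0 kcal/mol.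

A free energy also needs a standard state, which is the agreed concentration or pressure at which every species is taken to be present. With the other standard state, we obtain a barrier in free energy (harmonic, 1 M) above the separated molecules at ωB97M-V/def2-TZVP//B3LYP-D3(BJ)/def2-SVP in the gas phase that comes to 18.5 kcal/mol.

Now the starting point of the count. The two molecules can meet and settle into a complex ahead of any bond change, and that complex is a zero of its own. From there the calculation finds a barrier in electronic energy above the complex of the two partners at ωB97M-V/def2-TZVP//B3LYP-D3(BJ)/def2-SVP in the gas phase that comes to 15.0 kcal/mol. In free energy from this zero it yields a barrier in free energy (harmonic, 1 atm) above the complex of the two partners at ωB97M-V/def2-TZVP//B3LYP-D3(BJ)/def2-SVP in the gas phase that comes to 17.2 kcal/mol. How far apart do the two zeros lie at the level of the geometries? There, counted from the complex of the two partners the barrier in electronic energy at B3LYP-D3(BJ)/def2-SVP in the gas phase is 9.8 kcal/mol higher than counted from the separated molecules. Keep basis-set superposition in mind: with a double-zeta basis, partners that sit close use each other's basis functions, so the complex and the saddle point both come out a few kcal/mol too low relative to the separated molecules.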